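In `Cl[C:7]([CH:8]=[CH2:5])=[CH2:9]` a chlorine atom sits on C7, one of the two inner carbons of the diene, and both ends, C5 and C9, are methylene groups. In `C[C:4]1=[CH:2]CCC1=O` the double bond C4-C2 lies inside a five-membered ring; C4 bears a methyl group and is joined to the carbonyl carbon, whereas C2 bears one hydrogen. Two new bonds, C5-C4 and C9-C2, close a cyclohexene ring onto the cyclopentanone, giving `C[C@:4]12C(=O)CC[C@H:2]1[CH2:9][C:7](Cl)=[CH:8][CH2:5]2`. C4 ends with four carbon neighbours. The reacting atoms form a ring of six atoms at the transition state, which is endo.

The forecaster reasoned that the carbonyl group next to the alkene should make the ketone a willing partner for the diene. It thought that the chlorine on C7 would help only slightly. The methyl group on C4 was expected to add something to the barrier, since a carbon with four carbon neighbours would be made there. For the reaction energy the forecaster argued that exchanging two pi bonds for two sigma bonds should release much energy, and it reasoned that the lost conjugation of the enone would take a small part back.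

As for conventions, energies are given in electronic energy at ωB97M-V/def2-TZVP//B3LYP-D3(BJ)/def2-SVP in the gas phase, unless something else is named, and a barrier is counted from the separated molecules. For the saddle point the calculation finds a barrier of 21.1 kcal/mol in electronic energy above the separated molecules at ωB97M-V/def2-TZVP//B3LYP-D3(BJ)/def2-SVP in the gas phase. The blind forecast of 18.0 kcal/mol for the barrier in electronic energy above the separated molecules at ωB97M-V/def2-TZVP//B3LYP-D3(BJ)/def2-SVP in the gas phase was 3.1 kcal/mol too low. The product side comes with a -41.2 kcal/mol reaction energy in electronic energy between the separate, relaxed molecules of the two sides at ωB97M-V/def2-TZVP//B3LYP-D3(BJ)/def2-SVP in the gas phase. On this quantity, the blind forecast of -38.0 kcal/mol for the reaction energy in electronic energy between the separate, relaxed molecules of the two sides at ωB97M-V/def2-TZVP//B3LYP-D3(BJ)/def2-SVP in the gas phase was 3.2 kcal/mol too high.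

The same saddle point carries other numbers once the kind of energy is changed. With vibrations in their ground state included, going from electronic energy to electronic energy with zero-point energy at B3LYP-D3(BJ)/def2-SVP in the gas phase raises the barrier, counted from the separated molecules, by 1.8 kcal/mol. As for the thermal terms, going from electronic energy to enthalpy at B3LYP-D3(BJ)/def2-SVP in the gas phase moves the barrier, counted from the separated molecules, by 1.0 kcal/mol, which counts as about the same. The free energy is a different matter: the result is a barrier of 36.9 kcal/mol in free energy (harmonic, 1 atm) above the separated molecules at ωB97M-V/def2-TZVP//B3LYP-D3(BJ)/def2-SVP in the gas phase. Treating the low modes after Grimme leaves a barrier of 37.1 kcal/mol in free energy (low modes after Grimme, 1 atm) above the separated molecules at ωB97M-V/def2-TZVP//B3LYP-D3(BJ)/def2-SVP in the gas phase. The standard state of a free energy for dissolved species is a fixed reference concentration of one mole per litre for every species, in place of a fixed reference pressure. With that reference the harmonic value becomes a barrier of 35.0 kcal/mol in free energy (harmonic, 1 M) above the separated molecules at ωB97M-V/def2-TZVP//B3LYP-D3(BJ)/def2-SVP in the gas phase.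

The remaining choice is the starting point of the count. The two partners form a complex ahead of the saddle point, and from there the climb is a barrier of 23.8 kcal/mol in electronic energy above the complex of the two partners at ωB97M-V/def2-TZVP//B3LYP-D3(BJ)/def2-SVP in the gas phase. The free energy counted in the same way shows a barrier of 29.2 kcal/mol in free energy (harmonic, 1 atm) above the complex of the two partners at ωB97M-V/def2-TZVP//B3LYP-D3(BJ)/def2-SVP in the gas phase. At the level of the geometry, counted from the complex of the two partners the barrier in electronic energy at B3LYP-D3(BJ)/def2-SVP in the gas phase is 4.3 kcal/mol higher than counted from the separated molecules. One caution: in a basis of this size each partner borrows the other's basis functions once the two are close, which lowers the complex and the transition state by a few kcal/mol against the separated molecules (basis-set superposition).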